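`O=[C:2]=[CH2:4].O=[C:3]=[CH2:5]`

Look with me at what is drawn. The hydrogen member pairs two molecules of `C=C=O`, both ketenes. The chloro member keeps one of these and has `O=[C:3]=[CH:5]Cl` as its partner. What has changed? One group, the one on C5: a hydrogen in one member, a chlorine in the other. Where does it sit relative to the reacting atoms? Directly on one of them. The labels tell you that C4-C3 forms and that C2-C5 forms. So C5 carries the group and gains a bond, and its neighbour C3 gains a bond as well. The product is a four-membered ring with two carbonyl groups, `O=[C:2]1[CH2:4][C:3](=O)[CH2:5]1` in one member and `O=C1CC(=O)C1Cl` in the other.

What might someone make of this with no calculation at hand? The forecaster reasoned that the chlorine would draw electron density out of the whole ketene and make C3 a better electrophile toward C4. The forecaster judged that this approach of C4 to C3 would carry the barrier. Chlorine might also weaken C5 as a nucleophile, but the forecaster thought that this penalty would be small. The forecaster concluded that the chloro member would have the lower barrier, and it guessed a size for the gap.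

The level is ωB97M-V/def2-TZVP//B3LYP-D3(BJ)/def2-SVP in the gas phase and the energies are given in electronic energy, unless something else is named; a barrier is counted from the separated molecules. The blind forecast that the chloro member would have the lower barrier holds: the barrier in electronic energy above the separated molecules at ωB97M-V/def2-TZVP//B3LYP-D3(BJ)/def2-SVP in the gas phase for the chloro member, 14.3 kcal/mol, is lower than that for the hydrogen member, 22.9 kcal/mol. On the size of the difference, the blind forecast of 2.5 kcal/mol for the gap by which the chloro member would lie below the other, both barriers taken in electronic energy above the separated molecules at ωB97M-V/def2-TZVP//B3LYP-D3(BJ)/def2-SVP in the gas phase, came out 6.1 kcal/mol too small. Stated from one member to the other, the barrier in electronic energy above the separated molecules at ωB97M-V/def2-TZVP//B3LYP-D3(BJ)/def2-SVP in the gas phase of the chloro member lies 8.6 kcal/mol below that of the hydrogen member. A second pair of barriers stands beside this one: the barrier in electronic energy above the separated molecules at B3LYP-D3(BJ)/def2-SVP in the gas phase for the hydrogen member, 18.9 kcal/mol, is higher than that for the chloro member, 10.2 kcal/mol.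

What do the two transition states look like? The bond orders are of Wiberg's kind, in the IAO basis, at B3LYP-D3(BJ)/def2-SVP. Take C4-C3 now, the bond that forms at C3, right beside the carbon with the group. In the calculation, the share of its change in bond order that C4-C3 has made at the transition state of the hydrogen member, 67%, is smaller than that at the transition state of the chloro member, 83%. And C2-C5, the bond that closes on C5 itself? The two members are about the same in the share of its change in bond order that C2-C5 has made and the synchronicity, all at the transition state. Inside each member, how do the two bonds stand against each other? C4-C3 is further along than C2-C5 at the transition state of the hydrogen member, and at the transition state of the chloro member, C2-C5 is less advanced than C4-C3. For the two forming bonds as a pair, the mean share of their change in bond order that the two forming bonds have made at the transition state of the chloro member, 53%, is larger than that at the transition state of the hydrogen member, 44%. Where does each saddle point lie on the path? The transition state is central in both members. And where does the step end? The reaction energy in electronic energy between the separate, relaxed molecules of the two sides at ωB97M-V/def2-TZVP//B3LYP-D3(BJ)/def2-SVP in the gas phase for the chloro member, -28.5 kcal/mol, is lower than that for the hydrogen member, -23.2 kcal/mol.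

Does the progress of C4-C3 go along with the barrier here?

In this pair the lower barrier in electronic energy above the separated molecules at ωB97M-V/def2-TZVP//B3LYP-D3(BJ)/def2-SVP in the gas phase goes with the larger share of its change in bond order that C4-C3 has made at the transition state.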